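A: In `Fc1cccc([C:9]([S:4][CH2:3][CH:8]=[CH2:5])=[CH2:1])c1>>Fc1cccc([C:9](=[S:4])[CH2:1][CH2:5][CH:8]=[CH2:3])c1` the bond C1-C5 has to be made and the bond S4-C3 has to be broken.

B: Where do those atoms stand in the reactant?

A: S4 carries two carbons. On one side is C9, which bears the aryl ring and a double bond to the methylene end C1. On the other side is C3, the methylene of an allyl group, and its neighbour C8 has a double bond to the methylene end C5.

B: How are C1 and C5 connected as drawn?

A: Along the bonds the chain runs C1, C9, S4, C3, C8, C5: six atoms, with a double bond at each end. S4-C3 is the middle bond of that chain, and C1-C5 joins its two ends.

B: What becomes of the two double bonds?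

A: In the same step, C1-C9 drops to a single bond and C8-C5 drops to a single bond. C9-S4 rises to a double bond, and C3-C8 rises to a double bond.

B: What does the product look like, then?

A: C9 keeps the aryl ring and is now a thioketone carbon, and S4 has C9 as its one neighbour. C1 and C5 are two methylene groups in a row, and C5 leads on to C8. C3 has become the methylene end of a new terminal alkene.

B: And the fluorine?

A: It stands meta to C9 on the aryl ring, and no bond of that ring is among those that change.

B: What shape does the saddle point take?

A: In the optimised structure of the saddle point, the reacting atoms C1, C9, S4, C3, C8 and C5 form a ring of six atoms, in a boat shape.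

B: How high is that saddle point?

A: Energies are electronic, at B3LYP-D3(BJ)/def2-SVP; the barrier is counted from the minimum at the reactant end of the path; each number in a solvent rests on single points at the gas-phase geometries and is set against the gas phase; 0.5 kcal/mol or less counts as about the same.

B: The calculation gives this step a barrier of 21.6 kcal/mol in the gas phase.

A: For acetonitrile, the conductor-like model lowers the barrier by 0.5 kcal/mol; SMD lowers it by 0.8 kcal/mol: the first counts as about the same as in the gas phase.

B: For toluene, the conductor-like model lowers the barrier by 0.2 kcal/mol; SMD lowers it by 0.7 kcal/mol: the first counts as about the same as in the gas phase.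

A: In the conductor-like model the barrier comes out about the same in acetonitrile and in toluene: 0.3 kcal/mol apart.

B: Charges are IAO charges.

A: The labelled atoms are the six of the chain as drawn, C1, C9, S4, C3, C8 and C5, and at them C1-C5 forms, S4-C3 breaks, C9-S4 and C3-C8 rise to double bonds, and C1-C9 and C8-C5 drop to single bonds.

B: The labelled atoms bear 0.28 e less charge, whatever its sign, at the transition state than at the reactant end of the path.

A: In every 100 steps computed alike whose labelled atoms bear over 0.10 e less charge, signs aside, at the transition state, acetonitrile in the conductor-like model lowers the barrier in 31, raises it in 32 and leaves it about the same in 37: this step belongs to the 37 with about the same barrier; in SMD acetonitrile lowers this step's barrier. With the geometries unchanged, a better level, ωB97M-V/def2-TZVP, gives this step a gas-phase barrier of 29.7 kcal/mol.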